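`[CH3:7][OH:9].C[C:3](C)=[N:1]c1ccc(C#N)cc1`

Which of the bonds H7-C3, H9-N1, H7-C7 and O9-H9 have to be made and which broken in `[CH3:7][OH:9].C[C:3](C)=[N:1]c1ccc(C#N)cc1>>[CH2:7]=[O:9].C[CH:3](C)[NH:1]c1ccc(C#N)cc1`, and what becomes of C7-O9 and C3-N1? As drawn, from left to right, this step is an uncatalysed transfer of two hydrogens from an alcohol to an imine.

H7-C3 and H9-N1 form, and H7-C7 and O9-H9 break. The alcohol `[CH3:7][OH:9]` has a single carbon, C7, and a single oxygen, O9. C7 bears three hydrogens, H7 among them, and is singly bonded to O9. O9 bears one hydrogen, H9. The two hydrogens that react therefore stand on neighbouring atoms of the alcohol, one on its carbon and one on its oxygen.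

The imine `C[C:3](C)=[N:1]c1ccc(C#N)cc1` has its double bond between C3 and N1. C3 bears two methyl groups and no hydrogen. N1 bears a six-membered benzene ring and no hydrogen. A cyano group stands on the ring carbon opposite the one bonded to N1. The two atoms that take up the hydrogens are therefore also neighbours: H7 ends on the carbon C3, and H9 ends on the nitrogen N1. Carbon thus receives the hydrogen that carbon gives up, and nitrogen receives the one that oxygen gives up. No atom in either molecule carries a formal charge as drawn.

C7-O9 rises to a double bond, and C3-N1 drops to a single bond. New on the right-hand side are `[CH2:7]=[O:9]`, in which C7 keeps two hydrogens and is doubly bonded to O9, and the amine `C[CH:3](C)[NH:1]c1ccc(C#N)cc1`, in which C3 now bears a hydrogen beside its two methyl groups and N1 now bears a hydrogen beside the ring. The ring, the cyano group and the methyl groups have no bond among those that change.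

In this class two molecules meet at the saddle point; level, geometries and harmonic frequencies: B3LYP-D3(BJ)/def2-SVP; ideal gases, 298.15 K, 1 atm each; barriers count from the separated molecules. The Gibbs free energy of activation is the electronic barrier plus the changes in zero-point energy and thermal enthalpy, plus the entropy term, which is minus the temperature times the change in entropy. 19.7 kcal/mol in electronic energy, 32.4 kcal/mol in free energy: a correction of +12.7 kcal/mol. Two molecules become one unit at the saddle point, so free motion turns into vibration: the entropy term alone comes to +14.8 kcal/mol. Four in five of 76 counted reactions of the class show a correction from +10.0 kcal/mol to +12.3 kcal/mol, median +10.6 kcal/mol; here it lies over that range. Among these reactions a correction of +10.6 kcal/mol brought the electronic barrier to the one in free energy, within a margin of 1.7 kcal/mol, in at least four cases in five. Here: 30.3 kcal/mol by the sum, 32.4 kcal/mol by the calculation: 2.1 kcal/mol apart, outside the margin. This step's electronic barrier is better taken from ωB97M-V/def2-TZVP, which on the same geometries gives 31.4 kcal/mol.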